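`C[C:3](=[C:5](O)O)[CH:7](N)[CH2:1][CH3:4]`

Notes on this one, for later. C5 carries two hydroxyl groups and is double-bonded to C3, and C3 also bears a methyl group. Next to C3 stands C7, with an amino group and an ethyl group attached through C1; C4 is the methyl end of that ethyl group and holds H4. The step as drawn: `C[C:3](=[C:5](O)O)[CH:7](N)[CH2:1][CH3:4]>>C/[C:3]([CH:5](O)O)=[CH:7]\N.[CH2:4]=[CH2:1]`

Reading the two sides against each other: H4 moves from C4 to C5, so C5-H4 forms and C4-H4 breaks. C7-C1 breaks as well, and C1-C4 rises to a double bond, which gives ethene. C7-C3 rises to a double bond and C5-C3 drops to a single bond; the other product keeps the amino group on C7 and both hydroxyl groups on C5. All of these changes belong to the same step, and at the saddle point the reacting atoms form a ring of six atoms: C5, C3, C7, C1, C4 and H4.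

The saddle point and the minima on both sides were optimised at B3LYP-D3(BJ)/def2-SVP; each other level here is a single point on those geometries. How high is the barrier for this step? What does each single point give for it, and how far does each stand from the number at the geometry's own level? The level is B3LYP-D3(BJ)/def2-SVP in the gas phase and the energies are given in electronic energy, unless something else is named; a barrier is counted from the minimum at the reactant end of the path.

For the step as optimised, the calculation finds a 59.9 kcal/mol barrier in electronic energy above the minimum at the reactant end of the path at B3LYP-D3(BJ)/def2-SVP in the gas phase. The first single point gives a 65.7 kcal/mol barrier in electronic energy above the minimum at the reactant end of the path at M06-2X/def2-TZVP//B3LYP-D3(BJ)/def2-SVP in the gas phase. The second single point brings a 67.1 kcal/mol barrier in electronic energy above the minimum at the reactant end of the path at ωB97M-V/def2-TZVP//B3LYP-D3(BJ)/def2-SVP in the gas phase.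

Now the reaction energies. The split into the two products carries a reaction energy in electronic energy between the minima at the two ends of the path at B3LYP-D3(BJ)/def2-SVP in the gas phase that comes to 27.1 kcal/mol. The first single point has a reaction energy in electronic energy between the minima at the two ends of the path at M06-2X/def2-TZVP//B3LYP-D3(BJ)/def2-SVP in the gas phase that comes to 26.0 kcal/mol. The second has a reaction energy in electronic energy between the minima at the two ends of the path at ωB97M-V/def2-TZVP//B3LYP-D3(BJ)/def2-SVP in the gas phase that comes to 26.3 kcal/mol.

Back to the barrier, and how far each single point stands from the geometry's own level. Going from B3LYP-D3(BJ)/def2-SVP to M06-2X/def2-TZVP//B3LYP-D3(BJ)/def2-SVP, in electronic energy in the gas phase, raises the barrier, counted from the minimum at the reactant end of the path, by 5.8 kcal/mol. Going from B3LYP-D3(BJ)/def2-SVP to ωB97M-V/def2-TZVP//B3LYP-D3(BJ)/def2-SVP, in electronic energy in the gas phase, raises the barrier, counted from the minimum at the reactant end of the path, by 7.2 kcal/mol.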